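Let us look at what is on the board. We have `CC(=O)[N:8]1[CH:9]=[C:7](C(C)(C)C)[CH2:3]1`, which holds a four-membered ring. Walking round that ring, N8 carries the acetyl group, C9 carries one hydrogen, C7 carries the tert-butyl group, and C3 is a methylene carbon joined to both C7 and N8. The whole step, with its labels, is `CC(=O)[N:8]1[CH:9]=[C:7](C(C)(C)C)[CH2:3]1>>CC(=O)/[N:8]=[CH:9]/[C:7](C(C)(C)C)=[CH2:3]`.

The step drawn here, read from left to right, is a ring opening of N-acyl-2-azetines to N-acyl-1-azadienes.

Now we lay the two drawings side by side. N8-C3 breaks. N8-C9 rises to a double bond, C7-C3 rises to a double bond, and C9-C7 drops to a single bond. So the acetyl group ends up on a nitrogen that is doubly bonded to C9, and the tert-butyl group ends up on a carbon that is doubly bonded to the methylene end.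

That leaves us with open questions. How far does N8-C3 stretch on the way to the saddle point? Do the other three ring bonds keep pace with it? Which end of the breaking bond takes up electrons? How high is the climb, and where does the step end?

Charges are IAO charges and bond orders are Wiberg bond orders in the IAO basis, at B3LYP-D3(BJ)/def2-SVP. The optimised structures have N8-C3 measuring 1.48 Å at the reactant end of the path and N8-C3 measuring 2.06 Å at the transition state. In terms of progress, N8-C3 stands at 46% of its change in bond order. For the three other ring bonds, the calculation has N8-C9 with a bond order of 1.38, C7-C3 with a bond order of 1.31 and C9-C7 with a bond order of 1.49.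

Where does this structure lie between the two ends? Here the saddle point is central. As for the course of the path, along the path the bonds change in one stage.

Now we turn to the electrons. On the nitrogen side we find N8 with a charge of -0.16 e at the reactant end of the path and N8 with a charge of -0.25 e at the transition state. On the carbon side stand C3 with a charge of -0.13 e at the reactant end of the path and C3 with a charge of -0.13 e at the transition state.

That brings us to the energies. For these, the level is ωB97M-V/def2-TZVP//B3LYP-D3(BJ)/def2-SVP in the gas phase, the energies are given in electronic energy and a barrier is counted from the minimum at the reactant end of the path, unless something else is named. The climb to the saddle point comes out as a barrier of 39.0 kcal/mol above the minimum at the reactant end of the path, in electronic energy at ωB97M-V/def2-TZVP//B3LYP-D3(BJ)/def2-SVP in the gas phase. The step ends with a -7.6 kcal/mol reaction energy between the minima at the two ends of the path, in electronic energy at ωB97M-V/def2-TZVP//B3LYP-D3(BJ)/def2-SVP in the gas phase.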